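In the reactant `[H]/[O+:1]=[C-:9]/[CH:6](C)OC`, C9 is drawn with a negative formal charge and carries two neighbours: O1, which holds a hydrogen and a positive formal charge, and C6. C6 is a saturated carbon bearing a methyl group, a methoxy group and the hydrogen H6. In the product `CO/[C:6](C)=[CH:9]\[OH:1]`, the former H6 stands on C9, O1 is a plain hydroxyl oxygen, and a double bond is drawn between C6 and C9, with the methyl and methoxy groups still on C6.

The drawn structures fix what has to happen. C6-H6 breaks and C9-H6 forms, so the hydrogen moves from one carbon to its direct neighbour. C6-C9 rises to a double bond, and C9-O1 drops to a single bond. The reacting atoms C6, C9 and H6 form a ring of three atoms at the transition state.

Three questions are open. How many stages does the path have? Where on it does the transition state lie? How high is the climb?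

Two conventions are needed for what comes next. On the energies, barriers are counted from the minimum at the reactant end of the path; unless something else is named they are given in electronic energy, in the gas phase, at B3LYP-D3(BJ)/def2-SVP. On the bonds, the bond orders are of Wiberg's kind, in the IAO basis.

On the number of stages, the path runs in one stage.

Where does H6 stand near the reactant end, measured against its two carbons? In the calculation, 5% into the stretch of the path in which the bonds change, the electronic energy at B3LYP-D3(BJ)/def2-SVP in the gas phase stands at 5.0 kcal/mol above the minimum at the reactant end of the path; C9-H6 is 1.91 Å long (bond order 0.06), C6-H6 is 1.13 Å long (0.84).

The next thing to look at is the top of the path, where H6 is held by both C6 and C9. Where is that place? Along the computed path, the transition state lies at 57% of the stretch of the path in which the bonds change, and judged by how far the bond changes have come, the transition state is central.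

What do the two bonds to H6 look like there? At the saddle point itself, 57% into the stretch of the path in which the bonds change, the electronic energy at B3LYP-D3(BJ)/def2-SVP in the gas phase stands at 13.6 kcal/mol above the minimum at the reactant end of the path; C9-H6 is 1.39 Å long (bond order 0.41), C6-H6 is 1.32 Å long (0.47).

How does each of the two bonds to H6 progress along the stretch? For the bond to C9, C9-H6 reaches half of its change at 62% of the stretch of the path in which the bonds change. For the bond to C6, C6-H6 reaches half of its change at 58% of that stretch.

How high is the climb, then? The path's own level yields a 13.6 kcal/mol barrier in electronic energy above the minimum at the reactant end of the path at B3LYP-D3(BJ)/def2-SVP in the gas phase. A single-point energy on the same geometries yields a 15.1 kcal/mol barrier in electronic energy above the minimum at the reactant end of the path at ωB97M-V/def2-TZVP//B3LYP-D3(BJ)/def2-SVP in the gas phase.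

What remains is the product side, where the thing to look at is again the distance of H6 from each carbon, along with the energy. Close to the product end, 91% into the stretch of the path in which the bonds change, the electronic energy at B3LYP-D3(BJ)/def2-SVP in the gas phase stands at 6.5 kcal/mol below the minimum at the reactant end of the path; C9-H6 is 1.15 Å long (bond order 0.85), C6-H6 is 1.72 Å long (0.07).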